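Which bonds change in the step `C[C:9]#[N+:3][N-:8]/[C:5](C)=[C:7](/Cl)[CH3:10]>>C/[CH:9]=[N:3]/[N:8]=[C:5](/C)[C:7](Cl)=[CH2:10]`, and where does its computed barrier stand within its class? The bond to be made is H10-C9, and the bond to be broken is H10-C10. As drawn, from left to right, this step is a [1,6] shift of hydrogen from a methyl group, cis to the dipole on the far carbon of the vinyl group, to the nitrile carbon of an N-vinyl nitrile imine, giving an azine. This shift is one of two rival steps of this nitrile imine, and this calculation does not show it to beat the other, ring closure to a 4H-pyrazole. In the reactant, C9 carries a methyl group and a triple bond to N3, which bears the formal positive charge. N8 bears the formal negative charge and is joined to C5. C5 carries a methyl group and a double bond to C7, and C7 carries chlorine and the methyl carbon C10. H10 passes from C10 to C9, leaving C10 a methylene end. C10-C7 rises to a double bond, C5-N8 rises to a double bond, C7-C5 drops to a single bond, and N3-C9 becomes a double bond. The product carries no formal charges. No structure was relaxed in a solvent model: each such model acts on the gas-phase geometries as they are; all barriers rest on electronic energies from B3LYP-D3(BJ)/def2-SVP; the zero of every barrier is the reactant at its lowest located minimum. In the gas phase this step's barrier is 23.7 kcal/mol; in a conductor-like polarizable continuum model of acetonitrile it is 23.4 kcal/mol: a change of -0.3 kcal/mol. Looking at all 99 counted steps of this class, the same change of medium shifts the barrier by -0.7 kcal/mol in the median, and by -1.1 kcal/mol to -0.3 kcal/mol in eight of ten; this step, itself not counted, lies at the upper edge of that span. Turning to a further step of this class, take 0.7 kcal/mol off its barrier in the gas phase to estimate the one in the conductor-like model of acetonitrile; the margin on that is 0.4 kcal/mol, the farthest that the span runs from its median; the margin tells how well the one medium's barrier can stand in for the other's, nothing on the continuum model's accuracy; the margin of this class is larger than half of its median shift (0.4 kcal/mol against 0.7 kcal/mol): in eight of ten counted steps the barrier shifts the same way, by -1.1 kcal/mol at one end and -0.3 kcal/mol at the other, so the class gives the direction and not the size. This step's barrier by the rule is 23.7 kcal/mol less 0.7 kcal/mol, which is 23.0 kcal/mol; the calculation in the conductor-like model of acetonitrile gives 23.4 kcal/mol; the two lie 0.4 kcal/mol apart, inside the margin; the barrier in the gas phase, left as it is, lies 0.3 kcal/mol from the value computed in the conductor-like model of acetonitrile: nearer than the rule's estimate.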